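The drawn reaction `[c:2]1(nc(c2[nH]c(nc2c1)NCc1ncc(-c2cn(C)nc2C)c(C)c1)OCC)[Cl:9].[NH:3]1CCCC1>>C1CCC[NH+:3]1[c:2]1cc2nc([nH]c2c(n1)OCC)NCc1ncc(-c2c(C)nn(c2)C)c(c1)C.[Cl-:9]` places Cl9 on C2, a ring carbon whose two ring neighbours are a nitrogen and a carbon bearing hydrogen. The ethoxy group stands on the carbon at the other side of that ring nitrogen. The substrate is a fused system of a six-membered ring and a five-membered ring, and the five-membered ring bears a side chain joined through nitrogen. The pyrrolidine is a saturated five-membered ring. Its N3 bears one hydrogen and two methylene carbons. The step is an attack of a neutral amine at a chlorine-bearing heteroaryl carbon. One bond has to form, C2-N3, and one has to break, C2-Cl9. In the products, N3 keeps its hydrogen and bears a positive formal charge, and Cl9 is an anion.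

How long are C2-N3 and C2-Cl9 at the saddle point? The optimised structure has C2-N3 of length 1.80 Å and C2-Cl9 at 2.03 Å at the saddle. Against these stand a C2-Cl9 distance of 1.75 Å at the path's reactant end and a C2-N3 distance of 1.46 Å at the path's product end. How much bond do the two distances at the transition state carry? Throughout, charges and Wiberg bond orders were computed with GFN2-xTB. The computed values are a bond order of 0.51 for C2-N3 at the transition state and a bond order of 0.64 for C2-Cl9. Which partner gives up charge, and which takes it up? In the calculation, the pyrrolidine has given up charge at the transition state, and the substrate has taken up charge at the saddle point.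

The remaining question is how high the step stands in energy; the scale is gas-phase electronic energy, from the separate molecules, where nothing else is named. Both geometries and energies were produced by a neural network potential named OrbMol v2. For this step, the computation yields a 26.9 kcal/mol barrier. The barrier belongs to a single initial conformer. The potential was fitted to ωB97M-V/def2-TZVPD. To match DFT on similar steps, the energy of the saddle point was lowered by three tenths of a kcal/mol.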